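`C[C:7](=[O:4])[C:10](c1ccco1)=[C:5]=[O:1].CO[C:2]#[CH:8]>>CO[c:2]1[o:4][c:7](C)[c:10](-c2ccco2)[c:5](=[O:1])[cH:8]1`

`C[C:7](=[O:4])[C:10](c1ccco1)=[C:5]=[O:1].C[C:2]#[CH:8]>>C[c:7]1[o:4][c:2](C)[cH:8][c:5](=[O:1])[c:10]1-c1ccco1`

The pair shown is made of two reactions of a single class: each time, from left to right as drawn, a [4+2] cycloaddition of an alpha-oxoketene with an alkyne to a 4H-pyran-4-one.

Same in both: the alpha-oxoketene on the left-hand side. Its C7 carries a methyl group and the carbonyl oxygen O4 and is bonded to C10; C10 carries a furan ring and is double-bonded to C5, the ketene carbon, which ends in O1. Careful: that methyl on C7 belongs to both reactions and is a different thing from the group that varies. Beside the alpha-oxoketene on the left stands a terminal alkyne, C2 triple-bonded to C8, with the hydrogen on C8.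

The right-hand side of each reaction is one molecule, a six-membered ring of O4, C2, C8, C5, C10 and C7, with O1 as a ketone oxygen on C5. Two bonds form, O4-C2 and C5-C8, and no bond is drawn as lost. O4-C7 drops to a single bond. C10-C5 drops to a single bond. C7-C10 rises to a double bond. C2-C8 is triple on the left and double on the right, writing the ring with alternating bonds.

The one change between the reactions is the group on C2: methoxy in the methoxy member, attached through its oxygen, and methyl in the methyl member. On the left-hand side it sits on the alkyne carbon that has no hydrogen. On the right-hand side C2 is a ring carbon between O4 and C8, and the group stands there: on an atom whose bonds change, next to C8.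

Reactants and products keep the structures optimised at B3LYP-D3(BJ)/def2-SVP, where their harmonic frequencies are computed as well; a difference of 1.0 kcal/mol or less is too close to call; above that, the lower reaction energy is the more negative or less positive one; right-hand side less left-hand side, taken between the separate, relaxed molecules of the two sides: that is either member's reaction energy; the level B3LYP-D3(BJ)/def2-SVP and the gas phase are common to the four reaction energies; free energy is meant at 298.15 K, with each molecule as an ideal gas at 1 atm; a product that is one molecule has less free motion than the two reactants had, and only the free energy counts that loss of entropy.

The methoxy member's reaction energy in electronic energy amounts to -79.2 kcal/mol, the methyl member's to -67.2 kcal/mol: a difference of 12.0 kcal/mol, and the methoxy member lies lower.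

In free energy, -58.9 kcal/mol is computed as the reaction energy of the methoxy member, -48.3 kcal/mol as that of the methyl member; the difference comes to 10.6 kcal/mol, and the lower value belongs to the methoxy member.

The difference, the methyl member's reaction energy less the methoxy member's, is itself a reaction energy: that of a formal exchange, the methyl member's reaction run forwards and the methoxy member's run backwards.

The shifts from electronic energy to free energy are +20.3 kcal/mol (the methoxy member) and +18.9 kcal/mol (the methyl member); the difference was +12.0 kcal/mol and becomes +10.6 kcal/mol: a change of 1.4 kcal/mol.

From 231 reactions of this class 335 pairs were formed and counted: a pair's difference changes by a median of 0.5 kcal/mol, against 18.8 kcal/mol for a reaction energy alone, both as sizes; in eight pairs out of ten the change is 1.1 kcal/mol or less; 218 pairs can be ranked in electronic energy, and in free energy the ranking is unchanged in 202, reversed in none and lost, as too close, in 16; this pair was itself counted for the class.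

If a further pair from the class is to be judged, estimate the difference in free energy by the one in electronic energy; eight times out of ten the two lie within 1.1 kcal/mol; the lower member stays the lower in 202 of 218 pairs that can be ranked; single reaction energies are shifted at least twice as much, 18.8 kcal/mol against 0.5 kcal/mol in the median; whether the harmonic treatment is right in itself, these counts do not say.

The rule, applied to this pair, misses by 1.4 kcal/mol, outside the 1.1 kcal/mol allowed; the methoxy member stays the lower member, in electronic energy and in free energy.

How often such an estimate holds was counted on some computed cases of the class; for further cases it may hold less often.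

B3LYP-D3(BJ)/def2-SVP puts the electronic reaction energies too low: on the same geometries ωB97M-V/def2-TZVP gives -73.0 kcal/mol for the methoxy member and -59.9 kcal/mol for the methyl member.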